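Read the groups on the reacting atoms first. The whole step as drawn is `FC(F)[CH2:8][OH:3].COC(=O)OC[CH:9]=[O:7]>>FC(F)[CH:8]=[O:3].COC(=O)OC[CH2:9][OH:7]`. On the left, C8 carries a difluoromethyl group, the hydroxyl oxygen O3 and the hydrogen H8, and H3 sits on O3. In the other molecule, C9 is an aldehyde carbon, double-bonded to O7. Next to C9 stands a methylene group, which leads through an oxygen to a methyl carbonate group.

Two bonds form, H8-C9 and H3-O7, and two break, H8-C8 and O3-H3. C8-O3 rises to a double bond, and C9-O7 drops to a single bond.

As drawn, from left to right, this step is an uncatalysed transfer of two hydrogens from an alcohol to a carbonyl group.

The forecaster reasoned that both hydrogens would move through one cyclic transition state with no intermediate on the way, so the path should have a single stage. The forecaster thought the difluoromethyl group on C8 would make H8 a reluctant hydride. The forecaster argued that the fluorines would also destabilise the aldehyde that forms, and it reasoned that the exchange should be uphill. The forecaster concluded that the transition state should therefore sit late, and it expected H8 to be largely detached from C8 before the new bond to C9 was well formed. The forecaster reasoned that the barrier should come from the cost of a thermal hydride transfer plus the fluorine penalty.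

Now for the path in numbers: unless the sentence names something else, read every energy as electronic energy at B3LYP-D3(BJ)/def2-SVP in the gas phase and every barrier as measured from the complex of the two partners. The charges are IAO charges and the bond orders are of Wiberg's kind, in the IAO basis.

Take the two moving hydrogens, H8 and H3: at 1% of the stretch of the path in which the bonds change, the electronic energy at B3LYP-D3(BJ)/def2-SVP in the gas phase is 14.4 kcal/mol above the complex of the two partners, with H8-C9 at 1.88 Å (bond order 0.06), H3-O7 at 1.65 Å (0.10), H8-C8 at 1.10 Å (0.87), O3-H3 at 0.98 Å (0.76). Look at the same four bonds again, with H8 between C8 and C9 and H3 between O3 and O7: at 42% of that stretch the energy is 34.1 kcal/mol, with H8-C9 at 1.34 Å (bond order 0.45), H3-O7 at 1.17 Å (0.46), H8-C8 at 1.32 Å (0.47), O3-H3 at 1.22 Å (0.41). The path goes on beyond the point at 42% of that stretch: the energy there is still 26.6 kcal/mol above the minimum at the product end of the path. The calculation gives a 7.5 kcal/mol reaction energy in electronic energy between the minima at the two ends of the path at B3LYP-D3(BJ)/def2-SVP in the gas phase.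

Where does the transition state lie? The blind forecast that the transition state would be late does not hold: at the transition state the four forming and breaking bonds stand, on average, at 50% of their change in bond order; under 40% counts as early and over 60% as late, so it is central; the per cent of the stretch measures something else, the place on the way. At the transition state, H8-C9, H3-O7, H8-C8 and O3-H3 are about equally far along.

Do the bonds change together or one after the other? Along the path H3-O7 and H8-C9 change together. The blind forecast that H8-C8 would change before H8-C9 along the path stays open: the calculation does not settle it. On the shape of the path, the forecast that the path would run in one stage holds: the path has a single stage.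

How high is the climb? The computed answer comes out as a barrier of 38.9 kcal/mol in electronic energy above the complex of the two partners at ωB97M-V/def2-TZVP//B3LYP-D3(BJ)/def2-SVP in the gas phase. The path itself has a barrier of 34.1 kcal/mol in electronic energy above the complex of the two partners at B3LYP-D3(BJ)/def2-SVP in the gas phase. The blind forecast of 38.0 kcal/mol for the barrier in electronic energy above the complex of the two partners at B3LYP-D3(BJ)/def2-SVP in the gas phase came out 3.9 kcal/mol too high.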